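How high does the barrier stand for the one new bond in this step?

The step as drawn is `O=C(Nc1ncc(C#N)cc1)N1CCCCc2ccc([CH:2]=[O:8])nc21.N1(c2ccccc2)[C:7]N2CCCC2=N1.CO>>n1c2CCCn2[c:7]([n+]1-c1ccccc1)[C@@H:2](c1ccc2CCCCN(C(Nc3ccc(C#N)cn3)=O)c2n1)[O-:8].CO`.

In kind, the step is an addition of an N-heterocyclic carbene to an aldehyde, with methanol beside the oxygen.

Which bonds have to change? Read from the structures, one bond forms, C2-C7. C2 is the aldehyde carbon of the substrate, bearing hydrogen and joined to a ring carbon beside the ring nitrogen. C7 is the carbene carbon of the phenyltriazolylidene, in a five-membered ring between two nitrogens, one of which bears the phenyl group.

What else differs between the two sides? C2-O8 becomes a single bond. In the product O8 carries a formal negative charge, the nitrogen bearing the phenyl group carries a formal positive one, and C2 bears four different groups. Methanol is drawn unchanged on both sides.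

How close do the two carbons stand at the transition state? The computed structure has C2-C7 of length 2.01 Å at the saddle, against C2-C7 measuring 1.53 Å at the product end of the path.

How far has each of the two bonds changed in that structure? To put a figure on each, note that Wiberg bond orders are those of GFN2-xTB. The structure has a C2-C7 bond order of 0.43 at the saddle point, beside a C2-O8 bond order of 1.52.

Now the energy, and for that a word on the numbers: the scale is gas-phase electronic energy, from the path's first minimum; in that minimum the molecules lie together as one complex.

Both geometries and energies rest on a neural network potential named OrbMol v2. The potential approximates ωB97M-V/def2-TZVPD. A small network taught on like steps at the potential's target DFT level adjusted the electronic energies and left the geometries unchanged.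

What does it cost to reach the saddle point? The computation gives a barrier that comes to 7.7 kcal/mol. The start is one located arrangement of the partners, in one conformer, which need not be the lowest.

And the step as a whole? The computed profile shows a reaction energy of -3.2 kcal/mol between the path's two minima, where the products lie together as one complex. A hydrogen bond that is not drawn joins a hydroxyl hydrogen of the methanol to O8 at all three points.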